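Which groups sit on the reacting atoms in `n12c(c(nc1ccc(Cl)c2)CC)C(NCc1ccc(cc1)N1[C@@H]2C[C@H](C1)[N:3](C2)CC1CCCCC1)=O.[CH3:4][Cl:6]>>CCc1nc2ccc(Cl)cn2c1C(=O)NCc1ccc(N2C[C@H]3C[C@@H]2C[N@+:3]3(CC2CCCCC2)[CH3:4])cc1.[Cl-:6]`? N3 is a nitrogen of the bridged ring system, and its three neighbours are all carbon: a ring methylene, a bridgehead carbon and the methylene of the cyclohexylmethyl group. C4 is the methyl carbon of the chloromethane, and it carries three hydrogens and Cl6.

Which bonds change? N3-C4 forms and C4-Cl6 breaks. On the right, N3 bears a positive formal charge and Cl6 stands as chloride. As drawn, the step is a substitution of halide by a tertiary amine.

What should the barrier and the two lengths look like from the structures alone? The forecaster reasoned that nothing would stabilise the charge separation between two neutral molecules. It argued that bringing the two molecules together would add a free-energy cost on top of the electronic barrier. The forecaster expected the large, polarisable substrate to offset the groups around N3. The forecaster expected C4-Cl6 to be stretched strongly because chloride would have to separate substantially before the ionic attraction paid off. The forecaster expected N3-C4 at the saddle point to be longer than in the product.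

What is the scale for these lengths? The computation finds C4-Cl6 measuring 1.79 Å at the start of the path and an N3-C4 distance of 1.50 Å at the path's end.

Where do the atoms stand at the saddle point? The optimised structure shows lengths of 1.91 Å for N3-C4 and 2.36 Å for C4-Cl6 in the transition state, with N3-C4-Cl6 at 179° at the transition state. The blind forecast of 2.02 Å for N3-C4 at the transition state is 0.11 Å longer than the calculated value. Concerning the breaking bond, the forecast of 2.40 Å for C4-Cl6 is 0.04 Å longer than the calculated value.

How much of each bond is present in that structure? Wiberg bond orders and charges were taken from GFN2-xTB. The saddle point shows N3-C4 with a bond order of 0.45 at the saddle point and C4-Cl6 with a bond order of 0.47.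

Which partner gives electrons? The substrate has given up charge at the saddle point, and the chloromethane has taken up charge at the transition state.

How large is the barrier? Both energies and geometries stem from OrbMol v2, a neural network potential. Barriers count from the separate molecules, in gas-phase free energy (298 K and 1 atm, low modes treated after Grimme), except where stated. The calculation arrives at a 37.8 kcal/mol barrier. The blind guess of 31.0 kcal/mol for the barrier lies 6.8 kcal/mol under the calculated value. The path was traced from one initial conformer. The potential approximates ωB97M-V in def2-TZVPD.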